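`C/[CH:7]=[CH:1]\[CH2:4]ON.[O:9]=[CH2:3]`

Two bonds have to be made, C7-C3 forms and O9-H4 forms, and one has to go: C4-H4 breaks. The partners are `C/[CH:7]=[CH:1]\[CH2:4]ON` and `[O:9]=[CH2:3]`, and the product is `C[CH:7]([CH2:3][OH:9])/[CH:1]=[CH:4]/ON`.

What else must change along with these three? In the drawn structures C7-C1 drops to a single bond, C4-C1 rises to a double bond, and C3-O9 drops to a single bond. The hydrogen H4 passes from C4 to O9 in the same step in which the carbon skeleton grows by C3.

How are the reacting atoms arranged at the saddle point? C7, C1, C4, H4, O9 and C3 form a ring of six atoms there, each one joined to its two neighbours by a bond that changes.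

How high does this saddle point lie, and how does the answer depend on the level named with it? The saddle point and the minima on both sides were optimised at B3LYP-D3(BJ)/def2-SVP; every other level is a single point on those structures. One convention comes before any energy: what follows is electronic energy at B3LYP-D3(BJ)/def2-SVP in the gas phase wherever nothing else is named, with each barrier counted from the separated molecules.

What does the geometry's own level give? The calculation gives a 19.4 kcal/mol barrier in electronic energy above the separated molecules at B3LYP-D3(BJ)/def2-SVP in the gas phase.

What remains when the dispersion term is left off? The calculation then gives a 24.9 kcal/mol barrier in electronic energy above the separated molecules at B3LYP/def2-SVP//B3LYP-D3(BJ)/def2-SVP in the gas phase. For the term itself, at B3LYP-D3(BJ)/def2-SVP, in electronic energy, the D3(BJ) dispersion term lowers the barrier, counted from the separated molecules, by 5.5 kcal/mol.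

What does the remaining level give? Here the calculation gives a 26.3 kcal/mol barrier in electronic energy above the separated molecules at ωB97M-V/def2-TZVP//B3LYP-D3(BJ)/def2-SVP in the gas phase. Set against the geometry's own level, in electronic energy in the gas phase, the change from B3LYP-D3(BJ)/def2-SVP to ωB97M-V/def2-TZVP//B3LYP-D3(BJ)/def2-SVP raises the barrier, counted from the separated molecules, by 6.9 kcal/mol.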